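`C[C@@:8]1(c2ccco2)[CH2:4][O:6][C:5]1=O`

Start with what is drawn. C8 is a quaternary carbon and is drawn as a stereocentre. It carries a methyl group and a furan ring, attached through the ring carbon next to the furan oxygen. Two more reacting atoms stand next to C8: C4, a methylene carbon, and C5, a carbonyl carbon. O6 links C4 and C5, so it is the ring oxygen of an ester. The drawn reactant holds a four-membered ring.

Here is the step I have to run in my head: `C[C@@:8]1(c2ccco2)[CH2:4][O:6][C:5]1=O>>C[C:8](c1ccco1)=[C:5]=O.[CH2:4]=[O:6]`.

As drawn, from left to right, this step is a [2+2] cycloreversion of a beta-lactone to a ketene and a carbonyl compound.

I go through the bonds one at a time. C8-C4 breaks. O6-C5 breaks. These two sit opposite each other in the ring. C8-C5 rises to a double bond, so the methyl group and the furan ring end up on the terminal carbon of the ketene. C4-O6 rises to a double bond, so C4 and O6 leave as the carbonyl compound. That is everything the drawing changes.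

What would a forecaster expect from this, with no number in hand? The forecaster judged the step thermally demanding because it would break two bonds and build only pi bonds. The forecaster concluded that the barrier should be of a height to match. The forecaster argued that the groups at C8 would decide how unevenly the two bonds break. The forecaster reasoned that C8-C4 should lengthen first. It argued that electron density developing on C8 would spread into the furan ring and toward C5, and that C4 would take on cationic character with support from O6. The forecaster expected O6-C5 to stay largely intact at the transition state and to break subsequently. The forecaster pictured the two bonds breaking in sequence, so it expected a path in two stages through a single transition state. The forecaster expected a central transition state, roughly midway between reactant and products.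

I note those and move on to the path itself. I fix the terms before any energy. The level is B3LYP-D3(BJ)/def2-SVP in the gas phase and the energies are given in electronic energy, unless something else is named; a barrier is counted from the minimum at the reactant end of the path. By bond order is meant the Wiberg bond order in the IAO basis.

First stop, on the way up. What do the two ring bonds that break look like there?

24% into the stretch of the path in which the bonds change, the electronic energy at B3LYP-D3(BJ)/def2-SVP in the gas phase stands at 30.2 kcal/mol above the minimum at the reactant end of the path; C8-C4 is 1.75 Å long (bond order 0.83), O6-C5 is 1.39 Å long (0.95).

Next I want the summit of the path. How high is it? The calculation gives a barrier in electronic energy above the minimum at the reactant end of the path at B3LYP-D3(BJ)/def2-SVP in the gas phase that comes to 55.9 kcal/mol. Beside it stands a barrier in electronic energy above the minimum at the reactant end of the path at ωB97M-V/def2-TZVP//B3LYP-D3(BJ)/def2-SVP in the gas phase that comes to 64.3 kcal/mol. The blind forecast of 45.0 kcal/mol for the barrier in electronic energy above the minimum at the reactant end of the path at B3LYP-D3(BJ)/def2-SVP in the gas phase lies 10.9 kcal/mol under the calculated value.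

Where on the path does that summit lie? The transition state lies at 72% of the stretch of the path in which the bonds change. As for its place, the blind forecast that the transition state would be central does not hold: judged by how far the bond changes have come, the transition state is late.

Now the two ring bonds at that summit. Do they change together, or one after the other? C8-C4 is further along than O6-C5 at the transition state. I want each bond's progress on its own as well. C8-C4 reaches half of its change at 55% of the stretch of the path in which the bonds change, and O6-C5 reaches half of its change at 73% of that stretch. With its halfway point just past the summit, O6-C5 is further broken at the transition state than the largely intact bond the forecaster expected. On the sequence of the two, the blind forecast that C8-C4 would change before O6-C5 along the path has the numbers leaning in its favour: they put C8-C4 ahead, though not by enough on every measure for a firm call.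

The profile as a whole comes next. The forecast that the path would run in two stages does not hold: the path has a single stage.

One more stop lies across the summit. I look at the same two bonds there.

75% into the stretch of the path in which the bonds change, the electronic energy at B3LYP-D3(BJ)/def2-SVP in the gas phase stands at 55.8 kcal/mol above the minimum at the reactant end of the path; C8-C4 is 2.62 Å long (bond order 0.20), O6-C5 is 1.71 Å long (0.49). The point at 75% of that stretch is not the path's end: its energy stands 24.8 kcal/mol above the minimum at the product end of the path. For the full step, the calculation finds a reaction energy of 31.0 kcal/mol in electronic energy between the minima at the two ends of the path at B3LYP-D3(BJ)/def2-SVP in the gas phase.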